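The bonds to make and break in this step sit in `[H]/N=[CH:7]/[C:9](=C)/[N:1]=[N:2]/N>>[H]/N=[CH:7]/[N:2](N)[N:1]=[C:9]=C`: C7-N2 forms, C9-C7 breaks. The steps of its class are taken from two public data sets and computed anew: those in which the same pattern of bonds between the same elements forms, breaks and changes in order.

Start with the reactant, `[H]/N=[CH:7]/[C:9](=C)/[N:1]=[N:2]/N`, and read it along the chain from the imine end. A nitrogen carrying one hydrogen is double-bonded to C7, and C7 carries one hydrogen of its own. C7 is singly bonded to C9. C9 bears no hydrogen; its three neighbours are C7, N1 and a terminal methylene carbon, and it holds that methylene carbon by a double bond. From C9 the chain runs on to N1, N1 is double-bonded to N2, and N2 ends in an amino group. That makes an open chain of three units: an imine at C7, an alkene at C9, and a triazene from N1 through N2 to the amino nitrogen. Neither side carries a formal charge, neither drawn molecule has a ring, and the two molecules are isomers.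

The imine unit changes its point of attachment: C9-C7 is lost and C7-N2 is the new bond. In the same step C9-N1 rises to a double bond and N1-N2 drops to a single bond. No hydrogen changes place, and the imine double bond, the methylene double bond and the amino group stay as drawn.

New in the product, `[H]/N=[CH:7]/[N:2](N)[N:1]=[C:9]=C`, is a ketenimine unit: C9 now bears two double bonds, one to N1 and one to the methylene carbon. N2 now bears three single-bonded neighbours, and C7 has become an amidine carbon.

At the saddle point the reacting atoms C7, C9, N1 and N2 form a ring of four atoms.

Electronic energies in the gas phase, barriers from the minimum at the reactant end of the path; both levels on geometries from B3LYP-D3(BJ)/def2-SVP. At M06-2X/def2-TZVP this step's barrier is 69.5 kcal/mol, at ωB97M-V/def2-TZVP 70.1 kcal/mol: a move by +0.6 kcal/mol. Over 30 steps of the class, computed alike, that change has a median of -0.2 kcal/mol; its middle eight tenths run from -0.7 kcal/mol to +0.5 kcal/mol: this step lies over the upper end of that span. Between M06-2X/def2-TZVP and ωB97M-V/def2-TZVP the class's median move is small, -0.2 kcal/mol: on a next step of this class computed alike it is the allowance that counts: 0.7 kcal/mol around the barrier at M06-2X/def2-TZVP with the median added, as in eight of ten or more of these steps. For this step the sum is 69.3 kcal/mol and the barrier at ωB97M-V/def2-TZVP 70.1 kcal/mol: 0.8 kcal/mol apart, outside the allowance; taken as it is, the barrier at M06-2X/def2-TZVP misses that at ωB97M-V/def2-TZVP by 0.6 kcal/mol; this step is itself among the 30 steps counted.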